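On seeing the structures, the forecaster thought of a single ring of six reacting atoms through which the hydrogen molecule would be delivered to both ends of the other molecule. The whole change is written as `[H]/[N:6]=[N:5]/[C:2]1(C)C[C:3]1=C.[H][H]>>C=[CH:3]C/[C:2](C)=[N:5]\[NH2:6]`. To fix the names, partner A is `[H][H]`, which bears Ha and Hb, and partner B is `[H]/[N:6]=[N:5]/[C:2]1(C)C[C:3]1=C`, which bears C2, C3, N5 and N6.

What has to happen can be read off the drawing. Ha-Hb breaks. C3-Hb forms at the ring carbon that carries the exocyclic methylene group, and N6-Ha forms at the terminal nitrogen. C2-C3, one side of the three-membered ring, breaks. In the product the double bond between the two nitrogen atoms is gone, and C2 is doubly bonded to N5.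

How high would the barrier be? The forecaster reasoned that opening the small ring, trading the nitrogen-nitrogen double bond for a carbon-nitrogen double bond and making two new bonds to hydrogen would all push the reaction forward. It thought that the substituent on C2 would steady whatever character develops there as the ring bond lengthens. The forecaster argued that splitting the hydrogen molecule without a metal should still be costly, since its bond would have to stretch before the new bonds could pay anything back. The expected barrier was therefore one that stays below what an isolated alkene would need.

What would the saddle point look like? The forecaster pictured the bond between the two hydrogen atoms as stretched beyond its normal length but not severed. It reasoned that the ring bond should be easy to break, and that it would run in front of the other changes and be largely gone. From a partly broken hydrogen molecule and an opened ring the forecaster concluded that the transition state would be central.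

Now the geometry from the calculation. At the start the path has Ha-Hb measuring 0.76 Å at the reactant end of the path and C2-C3 measuring 1.48 Å. The calculated saddle point has lengths of 1.51 Å for C3-Hb and 1.47 Å for N6-Ha and 0.93 Å for Ha-Hb and 1.63 Å for C2-C3 at the transition state. For scale, the two new bonds end as C3-Hb measuring 1.10 Å at the product end of the path and N6-Ha measuring 1.02 Å.

How far has each bond changed at that point? For what comes next, bond orders are Wiberg bond orders in the IAO basis and charges are IAO charges, at B3LYP-D3(BJ)/def2-SVP. For the hydrogen molecule, Ha-Hb has covered 49% of the way to its product bond order at the transition state. For the ring bond, C2-C3 has covered 21% of the way to its product bond order. The calculation also finds that the bond order of C2-C3 at the transition state, 0.73, is larger than that of Ha-Hb, 0.50. On the two new bonds, the bond order of C3-Hb at the transition state, 0.36, and that of N6-Ha, 0.34, are about the same. The nitrogen end of the six-membered ring shows a bond order of 1.60 for N6-N5 at the transition state and a bond order of 1.19 for C2-N5. Over the set, the four forming and breaking bonds have made 36% of their change in bond order on average.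

In what sequence do the bonds move? The path runs in one stage. Within it, along the path C3-Hb and N6-Ha change together. As for the ring bond, along the path C2-C3 lags behind Ha-Hb, and along the path C2-C3 lags behind C3-Hb. The forecaster's guess that the ring bond would run in front of the other changes therefore does not hold.

Does charge build up on the way? The calculation gives Ha with a charge of 0.07 e at the transition state and Hb with a charge of 0.01 e. On the carbon side it gives C2 with a charge of 0.12 e and C3 with a charge of 0.00 e.

What remains is the energy. As a convention, the level is M06-2X/def2-TZVP//B3LYP-D3(BJ)/def2-SVP in the gas phase and the energies are given in electronic energy, unless something else is named; a barrier is counted from the complex of the two partners. From the calculation, the same saddle point gives a barrier in electronic energy above the complex of the two partners in the gas phase of 33.3 kcal/mol at B3LYP-D3(BJ)/def2-SVP, 42.9 kcal/mol at ωB97M-V/def2-TZVP and 42.2 kcal/mol at M06-2X/def2-TZVP. Beyond the saddle point the calculation gives a reaction energy of -54.8 kcal/mol in electronic energy between the minima at the two ends of the path at M06-2X/def2-TZVP//B3LYP-D3(BJ)/def2-SVP in the gas phase.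

The verdicts can now be taken item by item. On the height of the climb: the blind forecast of 33.0 kcal/mol for the barrier in electronic energy above the complex of the two partners at M06-2X/def2-TZVP//B3LYP-D3(BJ)/def2-SVP in the gas phase came out 9.2 kcal/mol too low. On the bond between the two hydrogen atoms: the blind forecast of 1.02 Å for Ha-Hb at the transition state came out 0.09 Å too long, which counts as a hit. On the ring bond: the forecast of 2.05 Å for C2-C3 came out 0.42 Å too long. On the position of the saddle point along the path: the blind forecast that the transition state would be central does not hold: this is an early transition state.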